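The reactant `Fc1ccc(/[CH:1]=[CH:2]/[O:6][CH2:7][CH:5]=[CH2:3])cc1` is an allyl vinyl ether. Its enol ether double bond runs from C1 to C2; C1 carries the para-fluorophenyl ring and C2 is bonded to the ether oxygen O6. On the other side of O6 stands the allyl group: the methylene carbon C7, then C5, then the terminal methylene carbon C3. In the product `Fc1ccc([C@H:1]([CH2:3][CH:5]=[CH2:7])[CH:2]=[O:6])cc1` the allyl group sits on carbon, and C2 with O6 makes up an aldehyde group next to a stereocentre at C1 that bears the aryl ring. One bond forms, C1-C3, and one bond breaks, O6-C7. Of the remaining four, C2-O6 rises to a double bond, C7-C5 rises to a double bond, C1-C2 drops to a single bond, and C5-C3 drops to a single bond. At the transition state the reacting atoms form a ring of six atoms, in the boat shape.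

From the structures one would expect a pericyclic rearrangement through a single transition state, so the path should run in one stage with no intermediate. The forecaster reasoned that carbonyl formation is strongly stabilizing, and it reasoned that cleavage at oxygen would therefore run ahead of carbon-carbon bonding. The forecaster judged the step to be strongly exothermic, so the transition state was expected on the early side. On the height of the barrier, the forecaster argued that conjugation of the aryl ring with the enol ether would have to be partly given up, which should add to the cost. The forecaster thought that a benzylic centre could return part of this by delocalizing developing radical or charge character. The boat arrangement was expected to lie above the chair alternative.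

Two conventions are needed to follow the path. For the energies, barriers are counted from the minimum at the reactant end of the path; unless something else is named they are given in electronic energy, in the gas phase, at B3LYP-D3(BJ)/def2-SVP. For the bonds, the bond orders are of Wiberg's kind, in the IAO basis.

The place to look at the reactant end is the pair of atoms C1 and C3 across the ring, and the ether bond opposite them: at 4% of the stretch of the path in which the bonds change the electronic energy at B3LYP-D3(BJ)/def2-SVP in the gas phase is 16.9 kcal/mol above the minimum at the reactant end of the path, with C1-C3 at 2.73 Å (bond order 0.03), O6-C7 at 1.53 Å (0.84). What to look at next is the top of the profile, with the same two bonds read again. There, at 38% of that stretch the energy is 29.3 kcal/mol, with C1-C3 at 2.47 Å (bond order 0.25), O6-C7 at 2.02 Å (0.36). On the location of this summit, the blind forecast that the transition state would be early does not hold: judged by how far the bond changes have come, the transition state is central.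

Both bonds stand between their end values there, and the question is which of them moves ahead of the other. As for the sequence, the forecast that O6-C7 would change before C1-C3 along the path holds: along the path O6-C7 changes before C1-C3. The forecast that the path would run in one stage holds: along the path the bonds change in one stage.

What remains is the height of the climb. The path's own level yields a barrier of 29.3 kcal/mol in electronic energy above the minimum at the reactant end of the path at B3LYP-D3(BJ)/def2-SVP in the gas phase. A single-point energy on the same geometries yields a barrier of 35.7 kcal/mol in electronic energy above the minimum at the reactant end of the path at ωB97M-V/def2-TZVP//B3LYP-D3(BJ)/def2-SVP in the gas phase. Set against the path's own value, the blind forecast of 34.0 kcal/mol for the barrier in electronic energy above the minimum at the reactant end of the path at B3LYP-D3(BJ)/def2-SVP in the gas phase lies 4.7 kcal/mol over the calculated value.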